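`FC(F)(F)[C:8]#[N+:1][O-:5].O=C1CCC[CH:7]=[C:3]1Cl>>O=C1CCC[C@@H:7]2[C:8](C(F)(F)F)=[N:1][O:5][C@:3]12Cl`

`C=C[C:8]#[N+:1][O-:5].O=C1CCC[CH:7]=[C:3]1Cl>>C=C[C:8]1=[N:1][O:5][C@:3]2(Cl)C(=O)CCC[C@H:7]12`

Taken from left to right as drawn, the one reaction is a 1,3-dipolar cycloaddition of a nitrile oxide to an alkene and so is the other.

One group is the whole change between the two drawings: the trifluoromethyl member has a trifluoromethyl group on C8, and the vinyl member has a vinyl group on C8. Start with the left-hand side of each reaction. Two separate molecules stand there. One is the nitrile oxide, a three-atom run C8, N1, O5, with C8 triple-bonded to N1, a positive charge on N1 and a negative charge on O5. The other, the same in both members, is a six-membered ring ketone with a C7-C3 double bond and a chlorine on C3, and C3 is bonded to the carbonyl carbon. On the right-hand side of each reaction stands one molecule with two rings: the six-membered ring of the ketone, and a new five-membered ring of C8, N1, O5, C3 and C7, sharing the C7-C3 bond. Two bonds are new there, C8-C7 and O5-C3. C7-C3 drops to a single bond, and C8-N1 is drawn as a double bond where the left-hand side has a triple bond. The two formal charges are gone. No link between two atoms is gone. The changed group is directly on an atom whose bonds change, on both sides: on the left, on the triple-bonded carbon of the nitrile oxide; on the right, on the ring carbon joined to C7 and double-bonded to N1.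

A difference of 1.0 kcal/mol or less is too close to call; above that, the lower reaction energy is the more negative or less positive one; the four reaction energies are electronic energies, computed at B3LYP-D3(BJ)/def2-SVP; the four numbers rest on the structures optimised in the gas phase; right-hand side less left-hand side, taken between the separate, relaxed molecules of the two sides: that is either member's reaction energy.

In the gas phase the reaction energy of the trifluoromethyl member is -42.3 kcal/mol and that of the vinyl member -38.9 kcal/mol; the difference comes to 3.4 kcal/mol, and the lower value belongs to the trifluoromethyl member.

In a conductor-like polarizable continuum model of toluene the trifluoromethyl member shows a reaction energy of -42.5 kcal/mol, the vinyl member one of -38.5 kcal/mol: the trifluoromethyl member is lower in reaction energy by 4.0 kcal/mol.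

The difference, the vinyl member's reaction energy less the trifluoromethyl member's, is itself a reaction energy: that of a formal exchange, the vinyl member's reaction run forwards and the trifluoromethyl member's run backwards.

Putting the conductor-like model of toluene in place of the gas phase shifts the trifluoromethyl member's reaction energy by -0.2 kcal/mol and the vinyl member's by +0.4 kcal/mol; the difference reads +3.4 kcal/mol in the gas phase and +4.0 kcal/mol in the conductor-like model of toluene and so changes by 0.6 kcal/mol.

For 865 pairs from 961 reactions of the class, this change of medium shifts a reaction energy by 0.4 kcal/mol and the difference within a pair by 0.3 kcal/mol, median sizes; in eight pairs out of ten the difference changes by at most 0.7 kcal/mol; a lower member is named in the gas phase in 624 pairs; in the conductor-like model of toluene that member stays lower in 589, gives way in none, and the call is too close in 35; that count includes this pair.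

If the pair is a new one of this class, the difference in the gas phase is kept as the estimate in the conductor-like model of toluene, with 0.7 kcal/mol either way covering eight cases out of ten; the ranking is kept in 589 of 624 ranked pairs; the 0.3 kcal/mol of a difference compares with 0.4 kcal/mol for a reaction energy on its own: larger, though not double; what is measured is the change of medium, not the error of the continuum model.

For this pair the rule is off by 0.6 kcal/mol, a miss within the 0.7 kcal/mol that covers eight pairs in ten; in the gas phase as in the conductor-like model of toluene, the lower reaction energy belongs to the trifluoromethyl member.

How often such an estimate holds was counted on some computed cases of the class; for further cases it may hold less often.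

B3LYP-D3(BJ)/def2-SVP puts the gas-phase reaction energies too high: on the same geometries ωB97M-V/def2-TZVP gives -50.3 kcal/mol for the trifluoromethyl member and -47.0 kcal/mol for the vinyl member.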